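Let's start with what hangs on the reacting atoms, and put the reaction on the board: `Br[C:3]([CH:6]=[CH2:7])=[CH2:5].c1ccc(CC[CH:8]=[O:4])cc1>>Br[C:3]1=[CH:6][CH2:7][C@@H:8](CCc2ccccc2)[O:4][CH2:5]1`. The diene `[CH2:7]=[CH:6][C:3](=[CH2:5])Br` has its bromine on C3, an inner carbon, and its two ends are C5 and C7. The benzyl member takes the aldehyde `[O:4]=[CH:8]CCc1ccccc1`: on C8, the carbonyl carbon, sits a methylene, then a second methylene, then a phenyl ring. The pentafluorophenyl member takes the aldehyde `[O:4]=[CH:8]Cc1c(F)c(F)c(F)c(F)c1F`: on C8 sits one methylene, and that methylene carries the pentafluorophenyl ring. In both members a methylene stands on C8, the atom that gains a bond, and the one change lies beyond that methylene. As drawn, C7-C8 forms and C5-O4 forms. C8-O4, C3-C5 and C6-C7 drop to single bonds, and C6-C3 rises to a double bond.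

What might that distant change do? From the structures one would expect the pentafluorophenyl ring to pull electron density from C8 through its methylene. The forecaster reasoned that this pull would make that aldehyde a better acceptor with a lower empty orbital. The phenyl ring of the benzyl member should leave its aldehyde acting like a simple alkyl aldehyde. The forecaster reasoned that the intervening methylene would attenuate the pull. The forecaster expected the pentafluorophenyl member to have the lower barrier, and it guessed a figure for the gap.

Unless something else is named, an energy here is an electronic energy at ωB97M-V/def2-TZVP on geometries from B3LYP-D3(BJ)/def2-SVP in the gas phase and a barrier is counted from the separated molecules. The blind forecast that the pentafluorophenyl member would have the lower barrier holds: the barrier in electronic energy above the separated molecules at ωB97M-V/def2-TZVP//B3LYP-D3(BJ)/def2-SVP in the gas phase for the benzyl member, 28.2 kcal/mol, is higher than that for the pentafluorophenyl member, 23.7 kcal/mol. In the calculation, the barrier in electronic energy above the separated molecules at ωB97M-V/def2-TZVP//B3LYP-D3(BJ)/def2-SVP in the gas phase of the pentafluorophenyl member lies 4.5 kcal/mol below that of the benzyl member. Concerning the gap, the blind forecast of 1.5 kcal/mol for the gap by which the pentafluorophenyl member would lie below the other, both barriers taken in electronic energy above the separated molecules at ωB97M-V/def2-TZVP//B3LYP-D3(BJ)/def2-SVP in the gas phase, came out 3.0 kcal/mol too small.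

Now we go to the saddle points. The group hangs off C8. The next bond to ask about is C7-C8, and we write C5-O4 beside it. The optimised structures have lengths of 2.08 Å for C7-C8 and 1.97 Å for C5-O4 at the transition state of the benzyl member, and lengths of 2.06 Å for C7-C8 and 2.01 Å for C5-O4 at the transition state of the pentafluorophenyl member. We need one convention on the board here: bond orders are Wiberg bond orders in the IAO basis, at B3LYP-D3(BJ)/def2-SVP. The two members are about the same in the C7-C8 distance, the share of its change in bond order that C7-C8 has made and the share of its change in bond order that C5-O4 has made, all at the transition state. That leaves C5-O4 to look at on its own. C5-O4 at the transition state of the pentafluorophenyl member, 2.01 Å, is longer than that bond at the transition state of the benzyl member, 1.97 Å. For the position along the path, the transition state is central in both members.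

Where does the step end? We read off the two products: the reaction energy in electronic energy between the separate, relaxed molecules of the two sides at ωB97M-V/def2-TZVP//B3LYP-D3(BJ)/def2-SVP in the gas phase for the benzyl member, -29.7 kcal/mol, and that for the pentafluorophenyl member, -30.0 kcal/mol, are about the same. One last look at the barriers: the barrier in electronic energy above the separated molecules at B3LYP-D3(BJ)/def2-SVP in the gas phase for the benzyl member, 22.2 kcal/mol, is higher than that for the pentafluorophenyl member, 16.3 kcal/mol.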